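In `FC(F)C/[C:8](=[O+:5]/[O-:7])[CH2:6]C(F)F>>FC(F)C/[C:8]([O:5][OH:7])=[CH:6]\C(F)F`, H6-O7 forms. H6-C6 breaks. As drawn, from left to right, this step is a 1,4-shift of a hydrogen from the syn alkyl group of a carbonyl oxide to its end oxygen. The reactant `[O-:7][O+:5]=[C:8](CC(F)F)[CH2:6]C(F)F` is that carbonyl oxide: C8 carries a double bond to O5, O5 bears the formal positive charge, and the end oxygen O7 bears the formal negative charge. C8 also bears two difluoroethyl groups. The methylene carbon of one of them is C6, which holds H6, a second hydrogen and a difluoromethyl group. The product `[OH:7][O:5]/[C:8](=[CH:6]/C(F)F)CC(F)F` is a hydroperoxide: the former H6 is bonded to O7, O5 links O7 to C8, and both formal charges are gone. C8-O5 drops to a single bond, and C6-C8 rises to a double bond. C6 is an alkene carbon in the product, with one hydrogen and the difluoromethyl group. C8 is its alkene partner, bearing the hydroperoxide group and the other difluoroethyl group. No structure was relaxed in a solvent model: each such model acts on the gas-phase geometries as they are; as its zero a barrier has the reactant at its lowest located minimum; all barriers rest on electronic energies from B3LYP-D3(BJ)/def2-SVP. For this step the calculation gives a barrier of 15.9 kcal/mol in the gas phase and of 16.6 kcal/mol in a conductor-like polarizable continuum model of toluene: the change of medium shifts the barrier by +0.7 kcal/mol. Looking at all 62 counted steps of this class, the same change of medium shifts the barrier by +1.0 kcal/mol in the median, and by +0.5 kcal/mol to +1.6 kcal/mol in eight of ten; this step is one of the counted; it lies within that span. Turning to a further step of this class, the barrier in the conductor-like model of toluene is estimated as the one in the gas phase plus 1.0 kcal/mol; the margin on that is 0.6 kcal/mol, the farthest that the span runs from its median; the margin takes up the spread of the shift: how near a continuum model comes to a real solvent is another matter; more than half of the median shift is margin here (0.6 kcal/mol of 1.0 kcal/mol): the direction carries to a further step, the size much less so. On the present step 15.9 kcal/mol plus 1.0 kcal/mol comes out at 16.9 kcal/mol; the calculation in the conductor-like model of toluene gives 16.6 kcal/mol, and that leaves 0.3 kcal/mol, inside the margin; the barrier in the gas phase, left as it is, lies 0.7 kcal/mol from the value computed in the conductor-like model of toluene.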